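Start with what sits where in `C[c:1]1[n:5][c:7](N)[n:8](C)[c:4]1C>>C[C:1]1(/[C:4](C)=[N:8]/C)[N:5]=[C:7]1N`: a methyl group on each of C1, C4 and N8, an amino group on C7, and no substituent on N5. Sorted by what happens to the bonds, this step stands with steps that start from one molecule, from two public data sets, recomputed at one level, in which likewise a carbon-carbon bond forms, an aromatic carbon-nitrogen bond breaks, two aromatic carbon-nitrogen bonds become double bonds, an aromatic carbon-carbon bond becomes a single bond and an aromatic carbon-nitrogen bond becomes a single bond. Membership goes by the changing bonds and by which of them share an atom, not by what else the molecule bears; the largest member has 9 non-hydrogen atoms. The reactant is one neutral molecule, an imidazole whose five-membered ring runs C1, N5, C7, N8, C4 and back to C1. None of these five ring atoms carries a hydrogen. C7 is the carbon between the two ring nitrogens; C1 and C4 are the two neighbouring ring carbons, C1 bonded to N5 and C4 bonded to N8. C7 and C1 share N5 as a neighbour and have no bond between them in the reactant. C7-C1 forms, and N8-C7 breaks, which opens the five-membered ring. C4-C1 drops to a single bond, C1-N5 drops to a single bond, and N8-C4 rises to a double bond. New in the product is a three-membered ring of C1, N5 and C7, with a carbon-nitrogen double bond in it, drawn between N5 and C7. C1 now carries its methyl group, N5, C7 and C4, all by single bonds. C7 bears the amino group. C4 bears a methyl group and the new double bond to N8, and N8, now in no ring, bears its methyl group: an imine side chain on C1. In this class one molecule passes through the saddle point; level, geometries and harmonic frequencies: B3LYP-D3(BJ)/def2-SVP; an ideal gas, 298.15 K, 1 atm; barriers count from the minimum at the reactant end of the path. A Gibbs free energy of activation adds to the electronic barrier the changes in zero-point energy, thermal enthalpy and, times minus the temperature, entropy. The electronic barrier of this step, 92.5 kcal/mol, becomes 88.4 kcal/mol in free energy: the correction amounts to -4.1 kcal/mol. A lone molecule gives up neither its translation nor much of its rotation on the way up, so the entropy term stays small: -0.6 kcal/mol. Counted over 51 of the class's steps, the correction has a median of -4.2 kcal/mol; the middle four fifths reach from -5.1 kcal/mol to -3.2 kcal/mol; the step told here lies inside that range. Taking 4.2 kcal/mol off the electronic barrier of each of these steps gave the one in free energy to within 1.0 kcal/mol in at least four cases in five: the margin to keep. The rule's answer for this step is 88.3 kcal/mol, the calculated barrier 88.4 kcal/mol; they part by 0.1 kcal/mol: inside the margin.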